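Let us put the step on the board before anyone touches a number: `CC(=O)[N-:4]/[N+:1](C)=[N:5]/C(F)F.C[CH:7]=[CH2:3]>>CC(=O)[N:4]1[N:1](C)[N:5](C(F)F)[C@H:7](C)[CH2:3]1`.

The forecaster thought of this chain of three nitrogens as a dipole, with the carbon-carbon double bond of the alkene as its partner. As drawn, from left to right, this step is a 1,3-dipolar cycloaddition of an azimine to an alkene. Partner A is `CC(=O)[N-:4]/[N+:1](C)=[N:5]/C(F)F`, which bears N1, N4 and N5, and partner B is `[CH2:3]=[CH:7]C`, which bears C3 and C7. Let us read the drawing. N4 carries the acetyl group and the formal negative charge, N1 carries a methyl group and the formal positive charge, and N5 carries the difluoromethyl group. C3 is the terminal carbon of the double bond, and C7 bears the methyl group. N4-C3 and N5-C7 are the two bonds that form, and a five-membered ring of three nitrogens and two carbons closes.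

The forecaster reasoned that the acetyl group would tame the charge on N4 and that the difluoromethyl group would withdraw electron density from N5. It expected only a moderate frontier orbital match with an unactivated alkene. The forecaster judged that the barrier would be neither very low nor prohibitive. It reasoned that C3 would be the carbon to bond first to a nucleophilic nitrogen, and that C7 would keep some positive character. It argued that N4 should be the better donor on account of its formal charge. N4-C3 should then be the shorter forming bond, and N5-C7 should lag at the more substituted carbon. The forecaster judged that both distances would stay far from their final values with the double bond only partly pyramidalised. It concluded that the transition state would be central.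

Now to the calculation, which locates a saddle point with a single imaginary frequency of 311i cm-1. The path runs in one stage. Before any height goes on the board, we fix the ground rules: unless something else is named, barriers are counted from the complex of the two partners and given in enthalpy, in the gas phase, at ωB97M-V/def2-TZVP//B3LYP-D3(BJ)/def2-SVP. As a first look, the calculation gives a 4.0 kcal/mol barrier at B3LYP-D3(BJ)/def2-SVP in the gas phase, in electronic energy, above the separated molecules. The figure we want to discuss is a 16.1 kcal/mol barrier at ωB97M-V/def2-TZVP//B3LYP-D3(BJ)/def2-SVP in the gas phase, in enthalpy, above the complex of the two partners. The blind forecast of 20.0 kcal/mol for the barrier in enthalpy above the complex of the two partners at ωB97M-V/def2-TZVP//B3LYP-D3(BJ)/def2-SVP in the gas phase was 3.9 kcal/mol too high.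

What do the partners pay to reach that shape? Here the electronic distortion energy of partner A at B3LYP-D3(BJ)/def2-SVP in the gas phase, 8.3 kcal/mol, and that of partner B, 8.0 kcal/mol, are about the same. Against that stands an electronic interaction energy of -12.2 kcal/mol between the two distorted partners at the transition state at B3LYP-D3(BJ)/def2-SVP in the gas phase. Beyond the saddle point the path reaches the product, and the step comes out with a -36.9 kcal/mol reaction energy at ωB97M-V/def2-TZVP//B3LYP-D3(BJ)/def2-SVP in the gas phase, in enthalpy, between the minima at the two ends of the path.

Back to the geometry of the saddle point. The optimised structure has an N5-C7 distance of 2.17 Å at the transition state. The forecast of 2.32 Å for N5-C7 was 0.15 Å too long, which counts as a hit. The other forming bond shows an N4-C3 distance of 2.14 Å. The forecast of 2.10 Å for N4-C3 was 0.04 Å too short, which counts as a hit. For scale, we write beside them an N5-C7 distance of 1.47 Å at the product end of the path and an N4-C3 distance of 1.46 Å.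

One definition goes on the board next: by bond order is meant the Wiberg bond order in the IAO basis, by charge the IAO charge, at B3LYP-D3(BJ)/def2-SVP. The forming bonds carry an N5-C7 bond order of 0.34 at the transition state and an N4-C3 bond order of 0.35. The bonds of the old framework stand at a C7-C3 bond order of 1.50, an N5-N1 bond order of 1.29 and an N4-N1 bond order of 1.27. We also note a synchronicity of 0.99 at the transition state. Now we can ask how far the structure has travelled: on average the two forming bonds stand at 36% of their change in bond order at the transition state. The blind forecast that the transition state would be central does not hold: the transition state is early.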